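`CC(=O)OC[C@:8]1(C(F)(F)F)[CH2:2][C:6](=O)[O:9]1>>CC(=O)OC[C:8](C(F)(F)F)=[O:9].O=[C:6]=[CH2:2]`

`O=[C:6]1[CH2:2][C@:8](c2ccncc2)(C(F)(F)F)[O:9]1>>O=[C:6]=[CH2:2].FC(F)(F)[C:8](c1ccncc1)=[O:9]`

The pair shown is made of two reactions of a single class: each time, from left to right as drawn, a [2+2] cycloreversion of a beta-lactone to a ketene and a carbonyl compound.

The single change between the two structures is the group on C8: an acetoxymethyl group in the acetoxymethyl member, a 4-pyridyl group in the 4-pyridyl member. The left-hand side of each reaction is one molecule, a beta-lactone whose four-membered ring runs through C8, C2, C6 and O9 and closes back on C8. In this ring C2 is a methylene carbon, C6 carries a carbonyl oxygen outside the ring, and C8 carries the trifluoromethyl group beside the varied group. The right-hand side of each reaction is two molecules: ketene, built on C2 and C6, and a ketone whose carbonyl unit is C8 and O9. Ketene is the same molecule in both members; the ketone carries the varied group. Between the two sides, in both members, C2-C8 and O9-C6 break. C2-C6 rises to a double bond, and C8-O9 rises to a double bond. The varied group is bonded directly to C8, an atom whose bonds change, on both sides. On the left-hand side it stands next to C2 and O9; on the right-hand side it stands next to O9 alone, with C2 and C6 in the separate ketene. In the acetoxymethyl member its methylene carbon is the atom bonded to C8, and the ester oxygen is bonded to that methylene carbon. In the 4-pyridyl member the ring carbon opposite the ring nitrogen is the atom bonded to C8.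

Neither kind of energy has structures of its own: structures and harmonic frequencies are those of B3LYP-D3(BJ)/def2-SVP; a reaction energy is, for both members, the difference between the separate, relaxed molecules of the two sides, left-hand side subtracted from right-hand side; which member has the lower, that is the more negative, reaction energy is said only for differences above 1.0 kcal/mol; what is compared throughout is the reaction energy at B3LYP-D3(BJ)/def2-SVP in the gas phase; each free energy is that of ideal gases at 1 atm and 298.15 K; one molecule ends as two in both reactions: translation and rotation are gained at the cost of vibration, a gain of entropy that the free energy counts and the electronic energy does not.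

The acetoxymethyl member's reaction energy in electronic energy amounts to 36.4 kcal/mol, the 4-pyridyl member's to 32.1 kcal/mol: the 4-pyridyl member is lower in reaction energy by 4.3 kcal/mol.

In free energy the acetoxymethyl member shows a reaction energy of 18.5 kcal/mol, the 4-pyridyl member one of 15.0 kcal/mol: a difference of 3.5 kcal/mol, and the 4-pyridyl member lies lower.

Subtracting the acetoxymethyl member's reaction energy from the 4-pyridyl member's gives the energy of a formal exchange: the 4-pyridyl member's reaction forwards, the acetoxymethyl member's backwards.

From electronic energy to free energy, -17.9 kcal/mol is the shift of the acetoxymethyl member's reaction energy and -17.1 kcal/mol that of the 4-pyridyl member's; the difference was -4.3 kcal/mol and becomes -3.5 kcal/mol: a change of 0.8 kcal/mol.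

For this class the count runs over 170 pairs, which draw on 138 reactions: the median shift of a reaction energy is 17.6 kcal/mol in size, the median change of a difference 0.6 kcal/mol; eight in ten differences change by 1.1 kcal/mol or less; for the 136 pairs that can be ranked in electronic energy, the ranking in free energy is the same in 124, reversed in none and too close to call in 12; the pairs counted for the class include this pair.

Given a further pair from this class, the difference in free energy can be put equal to the one in electronic energy, a rule that is off by 1.1 kcal/mol or less eight times out of ten; the ranking is kept in 124 of 136 ranked pairs; single reaction energies are shifted at least twice as much, 17.6 kcal/mol against 0.6 kcal/mol in the median; agreement between the two settings is counted; the accuracy of the harmonic treatment is a separate matter.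

This pair: a change of 0.8 kcal/mol in the difference, within the 1.1 kcal/mol that covers eight pairs in ten; the 4-pyridyl member stays the lower member, in electronic energy and in free energy.

How often such an estimate holds was counted on some computed cases of the class; for further cases it may hold less often.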